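A: The forecaster thought first of the ring in `c1cc(C)ccc1-[c:11]1[n:9][cH:3][c:12]([cH:2][c:5]1-c1ccc(cc1)C#N)[O:1][C:4]([CH:10]=[CH2:13])(C)C>>[C@H:2]1([CH2:13][CH:10]=[C:4](C)C)[C:5](c2ccc(cc2)C#N)=[C:11]([N:9]=[CH:3][C:12]1=[O:1])c1ccc(C)cc1`. It reasoned that losing the aromatic ring would carry a cost in the barrier. The change drawn is a Claisen rearrangement of an allyl aryl ether.

B: Which bonds differ between the two drawings?

A: In the reactant O1 joins C12 to C4, and C4 bears two methyl groups and the vinyl group C10 and C13. C4-O1 breaks and C13-C2 forms. O1-C12 becomes double, C10-C4 becomes double, and C13-C10 turns into a single bond. In the product C2 carries the new side chain and a hydrogen.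

B: What should offset the cost of the ring?

A: The two methyl groups on C4 should weaken the carbon-oxygen bond. They should also stabilize a positive charge on the allyl piece. The forecaster reasoned that the electron-poor pyridine ring would be a good oxygen-centred leaving partner, with help from the cyanophenyl group.

B: And what should work against that?

A: The forecaster argued that the cyanophenyl group on C5 next to C2 would add a penalty, along with the two methyl groups. It judged that penalty modest, with only a hydrogen on C2 and a plain methylene at C13. The net barrier was thought to sit under the value for a plain allyl aryl ether.

B: What look should the transition state have?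

A: The forecaster expected a dissociative character. It reasoned that the tertiary centre C4 would let C4-O1 stretch strongly. C13-C2 should stay long, with little bonding between C13 and C2.

B: Now the calculation, please.

A: OrbMol v2 (a neural network potential) provided both geometries and energies. The measure is gas-phase electronic energy, from the path's first minimum, unless said otherwise. For the step as a whole the calculation finds a reaction energy of 14.2 kcal/mol, from one end of the path to the other. One initial conformer stands behind the barrier.

B: How high is the saddle point?

A: This step has a barrier of 35.9 kcal/mol. The blind forecast of 31.0 kcal/mol for the barrier lies 4.9 kcal/mol under the calculated value.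

B: And the bonds at the saddle point?

A: The Wiberg bond orders were taken from GFN2-xTB. The allyl carbons show a bond order of 1.42 for C10-C4 at the saddle point beside a bond order of 1.47 for C13-C10. Around C12 the computed structure shows a bond order of 1.48 for O1-C12 and a bond order of 1.18 for C12-C2. Next come a bond order of 1.62 for C3-N9 and a bond order of 1.14 for C12-C3. The ring also holds a bond order of 1.45 for C11-C5 and a bond order of 1.24 for C5-C2.

B: What about the carbon-oxygen bond that breaks?

A: It carries a bond order of 0.23 for C4-O1. The computed geometries place C4-O1 at 1.46 Å at the path's reactant end and C4-O1 at 2.19 Å at the saddle. The forecast of 2.35 Å for C4-O1 is 0.16 Å longer than the calculated value.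

B: And the bond that forms?

A: Here the saddle point has a bond order of 0.34 for C13-C2. The geometries give a C13-C2 length of 1.57 Å at the path's product end and C13-C2 at 2.17 Å in the transition structure. The guess of 2.50 Å for C13-C2 is 0.33 Å longer than the calculated value. The potential stands in for ωB97M-V with def2-TZVPD. The energy of the saddle point was lowered by three tenths of a kcal/mol, to agree with DFT on steps of this kind.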